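A: The forecaster could see the structures and little beyond them. It had the reaction as drawn, `[H]/N=[CH:3]\[N:1](C)[CH:5](C)[NH2:4]>>C/[N:1]=[CH:5]\C.[H]/N=[CH:3]\[NH2:4]`, along with the bonds that change, the level, the medium and the question. What it lacked was every number of the calculation.

B: Read the drawing for me. What is joined to what?

A: C5 carries a methyl group, the amino nitrogen N4 and N1. N1 carries a methyl group of its own and is also joined to C3. C3 is doubly bonded to a further nitrogen, so N1, C3 and that nitrogen make up an amidine unit.

B: And on the product side?

A: One product has N1 doubly bonded to C5, and the other has N4 bonded to C3. So N4-C3 forms, N1-C3 breaks, C5-N4 breaks, and C5-N1 rises to a double bond.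

B: How did the forecaster picture those changes?

A: The forecaster pictured N4 leaving C5 while N1 committed its lone pair to C5. It reasoned that N4 would be captured at the same time by the electrophilic carbon C3. The forecaster concluded that the formimidoyl group, C3 with its doubly bonded nitrogen, would be handed intact from N1 to N4.

B: What did that imply for the energy?

A: It reasoned that a four-center transfer should cost energy. It thought that the two nitrogen lone pairs should do the work in that transfer. The forecaster judged that a good acceptor at C3 should temper the barrier, and that the methyl on N1 should stabilize the developing iminium character. From these points it arrived at a figure for the barrier.

B: And the geometry at the saddle point?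

A: The forecaster expected the breaking N1-C3 bond to be stretched well beyond a single bond yet still partly intact. It expected N4-C3 to stand at a similar, slightly shorter distance, since attack on such a carbon should begin early. The forecaster expected both bonds to be equally far changed and the transition state to be central.

B: Then let us leave the forecast. How high is the climb?

A: The level is ωB97M-V/def2-TZVP//B3LYP-D3(BJ)/def2-SVP in the gas phase and the energies are given in electronic energy, unless something else is named; a barrier is counted from the minimum at the reactant end of the path. With the saddle point and the minima on both sides kept as optimised at B3LYP-D3(BJ)/def2-SVP, the barrier in electronic energy above the minimum at the reactant end of the path in the gas phase comes to 72.4 kcal/mol at B3LYP-D3(BJ)/def2-SVP, 74.0 kcal/mol at M06-2X/def2-TZVP and 73.2 kcal/mol at ωB97M-V/def2-TZVP. The blind forecast of 34.0 kcal/mol for the barrier in electronic energy above the minimum at the reactant end of the path at ωB97M-V/def2-TZVP//B3LYP-D3(BJ)/def2-SVP in the gas phase lies 39.2 kcal/mol under the calculated value. The path also carries a 13.8 kcal/mol reaction energy in electronic energy between the minima at the two ends of the path at ωB97M-V/def2-TZVP//B3LYP-D3(BJ)/def2-SVP in the gas phase.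

B: Now the geometry. Take the departing link.

A: The optimised structures have an N1-C3 distance of 1.38 Å at the reactant end of the path and an N1-C3 distance of 2.04 Å at the transition state. The forecast of 2.00 Å for N1-C3 is 0.04 Å shorter than the calculated value and counts as a hit.

B: And the bond being made?

A: The path has an N4-C3 distance of 1.38 Å at the product end of the path and an N4-C3 distance of 1.59 Å at the transition state. The forecast of 1.95 Å for N4-C3 is 0.36 Å longer than the calculated value.

B: What of the link between C5 and the amino nitrogen?

A: Here the optimised structures give a C5-N4 distance of 1.46 Å at the reactant end of the path and a C5-N4 distance of 1.63 Å at the transition state. Before we go on to the electrons, charges are IAO charges and bond orders are Wiberg bond orders in the IAO basis, at B3LYP-D3(BJ)/def2-SVP.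

B: What happens to the charges on the two nitrogens?

A: N1 goes from a charge of -0.19 e on N1 at the reactant end of the path to a charge of -0.47 e on N1 at the transition state. N4 goes from a charge of -0.56 e on N4 at the reactant end of the path to a charge of -0.33 e on N4 at the transition state.

B: What do the bonds look like at the saddle point?

A: The saddle point carries an N4-C3 bond order of 0.77 and an N1-C3 bond order of 0.37. Beside them stand a C5-N4 bond order of 0.72 and a C5-N1 bond order of 1.18.

B: How far has each bond come?

A: N4-C3 has covered 66% of the way to its product bond order, and N1-C3 has covered 69% of the way to its product bond order. C5-N4 has covered 28% of the way to its product bond order.

B: How does the path run?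

A: The path runs in one stage. Along the path N1-C3 and N4-C3 change together, and along the path N4-C3 changes before C5-N4.

B: And the look of the transition state as a whole?

A: The three forming and breaking bonds have made 54% of their change in bond order on average at the transition state. The blind forecast that the transition state would be central holds: this is a central transition state.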